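Let us begin with what the forecaster could see and what it could not. It had the two drawn structures, the list of bonds that change, and the method. It had no number from the calculation. You can put yourself in the same seat. The reactant is `[H]/N=[C:7](\C)[N:5](N)[C:6](N)=[CH2:3]` and the product is `[H]/N=[C:7](\C)[CH2:3]/[C:6](N)=[N:5]/N`. In the reactant, N5 carries three neighbours: an amino group, the carbon C7 and the carbon C6. C7 also bears an imine nitrogen and a methyl group. C6 bears an amino group and is joined by a double bond to the methylene carbon C3.

What has to happen? C7-C3 forms. N5-C7 breaks. As drawn, N5-C6 rises to a double bond, and C6-C3 drops to a single bond. The reacting atoms C7, N5, C6 and C3 make a ring of four atoms at the transition state.

How did the forecaster get from there to a barrier? The forecaster reasoned that a migration through four centres is electronically awkward. It thought that C7 could bear some positive character as N5 lets go, and it thought that C3 would be well suited to capture it. The amino group on N5 was expected to make N5 a poorer anchor for C7. Even so, the forecaster expected the four-centre passage to keep the barrier up.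

And the geometry? The forecaster expected the breaking bond to be stretched beyond a normal single bond at the saddle point. The new carbon-carbon contact should still be long there, the forecaster argued, since it assumed that such contacts form at longer range than carbon-nitrogen ones. The forecaster judged that breaking and making would be about equally far along, and it concluded that the transition state would be central.

Now follow the calculation, beginning with the geometry. The optimised saddle point has a single imaginary frequency of 320i cm-1. Where is the migrating carbon with respect to C3? The structure shows a C7-C3 distance of 1.80 Å at the transition state, against a C7-C3 distance of 1.52 Å at the product end of the path. The blind forecast of 2.15 Å for C7-C3 at the transition state is 0.35 Å longer than the calculated value.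

Turn to the bond that C7 is leaving. It starts from an N5-C7 distance of 1.39 Å at the reactant end of the path and reaches an N5-C7 distance of 1.56 Å at the transition state. On that length, the forecast of 1.95 Å for N5-C7 is 0.39 Å longer than the calculated value.

How far have the two bonds come? A word on terms: by bond order is meant the Wiberg bond order in the IAO basis, by charge the IAO charge, at B3LYP-D3(BJ)/def2-SVP. At the saddle point you find a C7-C3 bond order of 0.67 at the transition state and an N5-C7 bond order of 0.75. On that scale, C7-C3 has covered 67% of the way to its product bond order, and N5-C7 has covered 34% of the way to its product bond order. Making is thus ahead of breaking, whereas the forecaster had expected the two to be about equally far along. For the pair, the two forming and breaking bonds have made 51% of their change in bond order on average. As to where the saddle point lies along the way, the blind forecast that the transition state would be central holds: this is a central transition state.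

That leaves the energy, and you need the convention for it: the level is ωB97M-V/def2-TZVP//B3LYP-D3(BJ)/def2-SVP in the gas phase and the energies are given in electronic energy, unless something else is named; a barrier is counted from the minimum at the reactant end of the path. Across the whole step the computed structures yield a reaction energy in electronic energy between the minima at the two ends of the path at ωB97M-V/def2-TZVP//B3LYP-D3(BJ)/def2-SVP in the gas phase that comes to -8.2 kcal/mol. How high is the climb? The calculation finds a barrier in electronic energy above the minimum at the reactant end of the path at ωB97M-V/def2-TZVP//B3LYP-D3(BJ)/def2-SVP in the gas phase that comes to 44.1 kcal/mol. The blind forecast of 36.0 kcal/mol for the barrier in electronic energy above the minimum at the reactant end of the path at ωB97M-V/def2-TZVP//B3LYP-D3(BJ)/def2-SVP in the gas phase lies 8.1 kcal/mol under the calculated value.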